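At the reactant end of the path, before any bond has started to change, the reaction stands as drawn: `Cl[C:1][CH2:7]Cc1ccccc1>>Cl/[CH:1]=[CH:7]/Cc1ccccc1`. As drawn, from left to right, this step is a 1,2-shift of hydrogen in a singlet carbene. The reactant is a neutral open chain of three carbons: C1, then C7, then a methylene group that carries a phenyl ring. The carbene centre is C1. It has two neighbours, a chlorine atom and C7, and it carries no hydrogen. C7 has four neighbours: C1, H7, a second hydrogen and the methylene group. The chlorine atom therefore sits directly on the carbene centre, while the benzyl group, the methylene group with its phenyl ring, sits on the adjacent carbon. The six-membered phenyl ring is joined to the reacting atoms only through that methylene group.

The step moves one hydrogen between these two adjacent carbons. H7 starts on C7 and ends on C1. H7-C1 forms as a new bond, and H7-C7 breaks. C7-C1, a single bond as drawn in the reactant, rises to a double bond. One bond thus forms and one breaks, and both involve the same hydrogen, while the bond between the two carbons stays in place and changes its order. The product is a chloroalkene. In it, C1 has three neighbours: the chlorine atom, the former H7 and C7. C7 also has three neighbours: C1, its remaining hydrogen and the methylene group. As drawn, the chlorine atom and the benzyl group stand trans across the double bond, and each of the two alkene carbons carries one hydrogen. The methylene group now stands between the double bond and the phenyl ring. The bond from C1 to chlorine, the bond from C7 to the methylene group, and the bonds of the phenyl ring appear in both structures. The reacting atoms are H7, C1 and C7, with chlorine on C1 and the benzyl group on C7.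

How far a bond has come means the share that it has made of its change in Wiberg bond order between the path's two ends; energies are electronic, at B3LYP-D3(BJ)/def2-SVP, in the gas phase, counted from the minimum at the reactant end of the path. 9.7 kcal/mol up to the saddle point, -61.2 kcal/mol from end to end of the path. The saddle point in numbers: H7-C1 1.32 Å (bond order 0.45) and H7-C7 1.31 Å (bond order 0.46). At the saddle point the two forming and breaking bonds have come 46% of their way on the mean; its class, 74 steps computed alike, has a median of 48%, with eight of ten from 38% to 52%: this step lies inside that span. Halved at the median of their reaction energies, -53.6 kcal/mol, these steps show a median of 44% at the saddle points of the more downhill half and of 51% in the other half: in this class the bonds have come less far at the saddle points of the more downhill steps; this step is of the more downhill half. From class to class: of the 116 classes computed alike, the third whose median reaction energies are the most downhill (-107.7 kcal/mol to -31.9 kcal/mol) has its classes' saddle points at a median of 27%, the middle third 40%, the third at the uphill end (-6.0 kcal/mol to +37.8 kcal/mol) 51%; this step's class, at -53.6 kcal/mol, is of the first third; for related steps textbooks know this direction, the more downhill the earlier the saddle point, as the Hammond postulate. Within 10 points of the median of this step's class: there lie eight of ten or more of its steps, and so much a next step of the class has to allow for; less far the more downhill that next step is.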